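`c1ccc(C/[CH:3]=[S+:2]/[O-:7])cc1.FC(F)(F)[C:9]#[C:5]C(F)(F)F`

On the drawing, C3 of the sulfine carries one hydrogen and a benzyl group, and each alkyne carbon, C5 and C9, carries a trifluoromethyl group: `c1ccc(C/[CH:3]=[S+:2]/[O-:7])cc1.FC(F)(F)[C:9]#[C:5]C(F)(F)F>>FC(F)(F)[C:9]1=[C:5](C(F)(F)F)[O:7][S:2][C@H:3]1Cc1ccccc1`. As drawn, from left to right, this step is a 1,3-dipolar cycloaddition of a sulfine (a thiocarbonyl oxide) to an alkyne. This sulfine has two forms, and this step starts from the one with the larger group on carbon across from the oxygen; its barrier and reaction energy count from that form alone.

The sulfine is a chain of three atoms, C3, S2 and O7, with a plus charge drawn on S2 and a minus charge drawn on O7. A double bond joins C3 to S2. The benzyl group is attached to C3 through its methylene carbon, which puts the phenyl ring one atom away from the reacting carbon. The alkyne is symmetrical as drawn, and its two ends differ by their labels alone. Neither alkyne carbon bears a hydrogen.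

Two bonds form, C3-C9 and O7-C5, one at each end of the sulfine chain. At the saddle point the reacting atoms form a ring of five atoms. The C3-S2 bond drops to a single bond, and the product carries neither of the charges drawn on the sulfine. C9-C5 is a triple bond on the left of the arrow and a double bond on the right. In the product, C3 is a stereocentre, drawn with one defined configuration, and its four partners are hydrogen, the benzyl group, S2 and C9. O7 now links S2 to C5, which holds its trifluoromethyl group at one end of the new double bond.

Every barrier here is an electronic energy at B3LYP-D3(BJ)/def2-SVP; each barrier stands above the separated molecules; nothing was optimised in a solvent model: the gas-phase geometries are kept, and the energy in such a model is computed on them as they are. This step's barrier stands at 2.1 kcal/mol in the gas phase and at 3.2 kcal/mol in a conductor-like polarizable continuum model of toluene: the change of medium shifts the barrier by +1.1 kcal/mol. In the class as counted, 695 steps, the same change of medium shifts the barrier by +1.7 kcal/mol in the median, and by +0.9 kcal/mol to +2.3 kcal/mol in eight of ten; this step is one of the counted; it lies within that span. With a further step of the class in view, add 1.7 kcal/mol to its barrier in the gas phase to estimate the one in the conductor-like model of toluene; the margin on that is 0.8 kcal/mol, the farthest that the span runs from its median; the margin takes up the spread of the shift: how near a continuum model comes to a real solvent is another matter. Worked through for this step, 2.1 kcal/mol plus 1.7 kcal/mol equals 3.8 kcal/mol; the barrier computed in the conductor-like model of toluene is 3.2 kcal/mol; the gap, 0.6 kcal/mol, lies inside the margin; the barrier in the gas phase, left as it is, lies 1.1 kcal/mol from the value computed in the conductor-like model of toluene. Oxidised sulfur needs a larger basis than def2-SVP. With the geometries unchanged, a better level, ωB97M-V/def2-TZVP, gives this step a gas-phase barrier of 12.3 kcal/mol.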